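We stand at the reactant end of the path, with the molecule as it is drawn on the left of the board: `C[C@H:5]([CH3:3])[S@:2](c1ccc(OC(F)(F)F)cc1)=[O:1]>>C[CH:5]=[CH2:3].FC(F)(F)Oc1ccc([S:2][OH:1])cc1`. The step drawn here, read from left to right, is a sulfoxide syn elimination.

Let us walk round the left-hand side slowly. S2 is our centre: it carries O1 by a double bond, an aromatic ring with a trifluoromethoxy group para to the sulfur, and C5. C5 bears a methyl group and C3, and C3 is a second methyl carbon, one of whose hydrogens we have named H3. On the right-hand side the three carbons stand alone as a molecule of their own, with a double bond between C5 and C3. The sulfur keeps its aromatic ring and O1, and O1 now carries the former H3.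

What does the drawing demand? H3-O1 forms. H3-C3 breaks. C5-S2 breaks. C3-C5 rises to a double bond, and S2-O1 drops to a single bond. Follow the connections and we find one chain of atoms: H3 on C3, C3 on C5, C5 on S2, S2 on O1. The hydrogen has to pass from one end of that chain to the other.

We fix our terms now. Barriers are counted from the minimum at the reactant end of the path; unless something else is named they are given in electronic energy, in the gas phase, at B3LYP-D3(BJ)/def2-SVP. Likewise, the bond orders are of Wiberg's kind, in the IAO basis.

Three bonds to watch on the climb: H3-O1, H3-C3 and C5-S2. 24% into the stretch of the path in which the bonds change, the electronic energy at B3LYP-D3(BJ)/def2-SVP in the gas phase stands at 11.2 kcal/mol above the minimum at the reactant end of the path; H3-O1 is 1.84 Å long (bond order 0.08), H3-C3 is 1.12 Å long (0.86), C5-S2 is 2.20 Å long (0.65).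

Where does the transition state lie? The transition state lies at 58% of the stretch of the path in which the bonds change.

How high does it stand? The calculation finds a 22.3 kcal/mol barrier in electronic energy above the minimum at the reactant end of the path at B3LYP-D3(BJ)/def2-SVP in the gas phase. Right beside that number we set a 34.9 kcal/mol barrier in electronic energy above the minimum at the reactant end of the path at ωB97M-V/def2-TZVP//B3LYP-D3(BJ)/def2-SVP in the gas phase.

Now to H3, with C3 on one side and O1 on the other. Do H3-C3 and H3-O1 change one after the other, or side by side? Along the path H3-C3 and H3-O1 change together.

And at the transition state, which of these two has come further? At the transition state, H3-C3 and H3-O1 are about equally far along.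

Where on the stretch does C5-S2 reach its midpoint? C5-S2 is half changed at 54% of the stretch of the path in which the bonds change.

Then we read H3-O1, H3-C3 and C5-S2 once more, on the other side of the saddle. 74% into the stretch of the path in which the bonds change, the electronic energy at B3LYP-D3(BJ)/def2-SVP in the gas phase stands at 14.6 kcal/mol above the minimum at the reactant end of the path; H3-O1 is 1.01 Å long (bond order 0.71), H3-C3 is 1.68 Å long (0.14), C5-S2 is 2.58 Å long (0.14).

The point at 74% of that stretch is not the path's end: its energy stands 10.8 kcal/mol above the minimum at the product end of the path. The calculation gives a reaction energy of 3.8 kcal/mol in electronic energy between the minima at the two ends of the path at B3LYP-D3(BJ)/def2-SVP in the gas phase. A basis as small as def2-SVP describes oxidised sulfur poorly. With the geometries unchanged, a better level, ωB97M-V/def2-TZVP, gives this step a reaction energy of +12.5 kcal/mol.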